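Two new bonds have to be made in `O=C1CC[N+:9](=[CH2:6])[N-:4]1.[CH:8]#[CH:2]>>O=C1CC[N:9]2[CH2:6][CH:8]=[CH:2][N:4]12`: C6-C8 and N4-C2. No bond is drawn as breaking outright. C6-N9 drops to a single bond, and C8-C2, drawn triple on the left, is drawn double on the right.

Start with the left-hand molecule, `[CH2:6]=[N+:9]1CCC(=O)[N-:4]1`. It is a five-membered ring of three carbons and two nitrogens, with a carbonyl group and two methylene groups. The two nitrogens sit side by side in the ring. N9 carries the positive formal charge and N4 the negative one, and N4 is also bonded to the carbonyl carbon. Outside the ring, N9 holds C6, a methylene end, by a double bond.

The other molecule, `[CH:8]#[CH:2]`, is an alkyne of two carbons, C8 and C2, each bearing one hydrogen. Both of its carbons have to find a new neighbour: C8 goes to C6, and C2 goes to N4.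

Now read the right-hand side, `O=C1CC[N:9]2[CH2:6][CH:8]=[CH:2][N:4]12`. The three atoms C6, N9 and N4 and the two atoms C8 and C2 make up a new five-membered ring. It shares both nitrogens with the old ring, and neither nitrogen carries a formal charge any more. C6 is now a methylene group between N9 and C8.

The step drawn here, read from left to right, is a 1,3-dipolar cycloaddition of an azomethine imine to an alkyne.

For all that comes, unless something else is named, barriers are counted from the complex of the two partners and given in electronic energy, in the gas phase, at B3LYP-D3(BJ)/def2-SVP. Also, by bond order is meant the Wiberg bond order in the IAO basis, by charge the IAO charge.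

Look at the pairs of atoms that must join, C6 with C8 and N4 with C2. 1% into the stretch of the path in which the bonds change, the electronic energy at B3LYP-D3(BJ)/def2-SVP in the gas phase stands at 4.0 kcal/mol above the complex of the two partners; C6-C8 is 2.75 Å long (bond order 0.06), N4-C2 is 2.60 Å long (0.06).

Where does the transition state lie? The transition state is reached at 37% of the stretch of the path in which the bonds change.

How high does it stand? The calculation gives an 11.5 kcal/mol barrier in electronic energy above the complex of the two partners at B3LYP-D3(BJ)/def2-SVP in the gas phase, with a 14.5 kcal/mol barrier in electronic energy above the complex of the two partners at ωB97M-V/def2-TZVP//B3LYP-D3(BJ)/def2-SVP in the gas phase beside it.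

Is that transition state early or late? Early or late is judged here by the bond orders: on average the two forming bonds have come 28% of their way at the transition state (early under 40%, late over 60%), which makes it early; the place on the way, in per cent of the stretch, is a second measure.

Along the path the bonds change in one stage.

Now take C6-C8 and N4-C2 once more, at the transition state. 37% into the stretch of the path in which the bonds change, the electronic energy at B3LYP-D3(BJ)/def2-SVP in the gas phase stands at 11.5 kcal/mol above the complex of the two partners; C6-C8 is 2.21 Å long (bond order 0.33), N4-C2 is 2.26 Å long (0.27).

At 37% of that stretch the path is not yet at its end: the energy there lies 67.6 kcal/mol above the minimum at the product end of the path. The step has a reaction energy that comes to -56.1 kcal/mol in electronic energy between the minima at the two ends of the path at B3LYP-D3(BJ)/def2-SVP in the gas phase.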